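Exam question: for the step `C[S@@:2](=[O:6])[C@@:8]1(C#N)CCCC[CH2:7]1>>C[S:2][OH:6].N#C[C:8]1=[CH:7]CCCC1`, which bonds change, how high is the barrier, and what does the transition state look like?

The forecaster could see the structures, the bonds that change, the level and the medium, but it could see no number of the calculation. The ring of the reactant `C[S@@](=O)C1(C#N)CCCCC1` has six carbons. C8 carries the cyano group and the sulfur S2, and S2 carries O6 and a methyl group. The neighbouring ring carbon C7 carries H7. The products are `C[S:2][OH:6]` and `N#C[C:8]1=[CH:7]CCCC1`. In the drawing, H7-C7 breaks, H7-O6 forms, C8-S2 breaks, S2-O6 drops to a single bond, and C7-C8 rises to a double bond. The step drawn here, read from left to right, is a sulfoxide syn elimination.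

The forecaster reasoned that C8-S2 should be weak at a fully substituted carbon, and that negative character developing at C8 would spread into the cyano group. The forecaster expected the product alkene to gain from conjugation with the cyano group. Both effects should push the barrier below that of a plain dialkyl sulfoxide. The forecaster thought that eclipsing H7 and the sulfinyl group on adjacent ring carbons would cost some energy, and that a proton moving from carbon to a weakly basic oxygen would add to the cost. From these opposing effects the forecaster inferred a value for the barrier. For the geometry, the forecaster pictured H7 shared fairly evenly between C7 and O6. It expected H7-C7 to be clearly stretched and H7-O6 to be formed to a comparable extent. The forecaster concluded that the transition state would be balanced between reactant and product, and that it would count as central.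

Now to the calculation. Here the level is B3LYP-D3(BJ)/def2-TZVP//B3LYP-D3(BJ)/def2-SVP in the gas phase, energies are told in free energy (harmonic, 1 atm) and a barrier is measured from the reactant at its lowest located minimum, save where something else is named. The climb from the reactant comes out as a barrier of 25.0 kcal/mol above the reactant at its lowest located minimum, in free energy (harmonic, 1 atm) at B3LYP-D3(BJ)/def2-TZVP//B3LYP-D3(BJ)/def2-SVP in the gas phase. The blind forecast of 27.0 kcal/mol for the barrier in free energy (harmonic, 1 atm) above the reactant at its lowest located minimum at B3LYP-D3(BJ)/def2-TZVP//B3LYP-D3(BJ)/def2-SVP in the gas phase was 2.0 kcal/mol too high, which counts as a hit. For the whole step the calculation reports a reaction energy that comes to -1.8 kcal/mol between the separate, relaxed molecules of the two sides, in free energy (harmonic, 1 atm) at B3LYP-D3(BJ)/def2-TZVP//B3LYP-D3(BJ)/def2-SVP in the gas phase.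

The saddle point has a single imaginary frequency of 888i cm-1. Of the stretching of the three forming and breaking bonds in the imaginary mode, H7-O6 makes up 55%, and of the stretching of the three forming and breaking bonds in the imaginary mode, H7-C7 makes up 44%. Of the stretching of the three forming and breaking bonds in the imaginary mode, C8-S2 makes up 1%.

On the carbon side of the migrating hydrogen, the path starts with H7-C7 at 1.10 Å at the reactant end of the path, and the saddle point has H7-C7 at 1.29 Å at the transition state. The forecast of 1.36 Å for H7-C7 was 0.07 Å too long, which counts as a hit. On the oxygen side, the path closes with H7-O6 at 0.97 Å at the product end of the path, and the saddle point has H7-O6 at 1.31 Å at the transition state. The forecast of 1.28 Å for H7-O6 was 0.03 Å too short, which counts as a hit. The bond to sulfur shows C8-S2 at 1.94 Å at the reactant end of the path and C8-S2 at 2.57 Å at the transition state. The optimised structure has an angle H7-C7-C8-S2 of 2° at the transition state.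

How far have the bonds come? By bond order is meant the Wiberg bond order in the IAO basis, by charge the IAO charge, at B3LYP-D3(BJ)/def2-SVP. The migrating hydrogen shows a bond order of 0.38 for H7-O6 at the transition state and a bond order of 0.50 for H7-C7. The bond order of C8-S2 at the transition state, 0.31, is smaller than that of H7-C7, 0.50. The ring bond that becomes the alkene has a bond order of 1.28 for C7-C8 at the transition state.

The charges on the atoms around the hydrogen can be read in pairs. Sulfur goes with 1.02 e on S2 at the reactant end of the path and 0.62 e on S2 at the transition state. Oxygen goes with -0.85 e on O6 at the reactant end of the path and -0.68 e on O6 at the transition state. The hydrogen itself has 0.14 e on H7 at the reactant end of the path and 0.22 e on H7 at the transition state.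

The progress of each bond comes next. H7-O6 has made 43% of its change in bond order, and H7-C7 has made 46% of its change in bond order. C8-S2 has made 60% of its change in bond order. H7-C7 and H7-O6 are about equally far along at the transition state, and along the path H7-C7 and H7-O6 change together. The path has a single stage, with a synchronicity of 0.90 at the transition state. On average the three forming and breaking bonds stand at 50% of their change in bond order at the transition state. The blind forecast that the transition state would be central holds: the transition state is central. On the same geometries the more reliable ωB97M-V/def2-TZVP puts this step's barrier 8.0 kcal/mol higher than B3LYP-D3(BJ)/def2-TZVP does.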